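A: The forecaster could see the structures and the bonds that change, and it could see no number of the calculation.

B: What was drawn?

A: The substrate and the allyl bromide on the left, the ring cation and bromide on the right: `O=c1c2c(n(-c3ccc(cc3)N)cc1)[n:7]cnc2N.C=C[CH2:5][Br:1]>>Nc1ccc(-n2ccc(=O)c3c(N)nc[n+:7](c23)[CH2:5]C=C)cc1.[Br-:1]`. N7 is a ring nitrogen of the substrate, and C5 is the methylene carbon that bears Br1. N7-C5 forms and C5-Br1 breaks. The product holds the allyl group on N7, beside a bromide ion. What happens here is an SN2 attack on an alkyl halide by a pyridine-type ring nitrogen.

B: What would the forecaster make of N7?

A: It reasoned that the amino group and the ring nitrogen bearing the aminophenyl group would enrich N7. It expected the ring carbonyl to withdraw some density. It expected the large ring system to stabilise the growing positive charge.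

B: And of C5?

A: The forecaster expected the neighbouring vinyl group to help at C5 and to lower the barrier somewhat.

B: What stood against that?

A: The forecaster reasoned that a cation and an anion arising from two neutral molecules would make the transition state costly. It reasoned that bringing the two molecules together would add a free-energy cost.

B: And the two changing bonds at the saddle point?

A: The forecaster reasoned that the need for charge separation would keep the bromide well extended. It expected C5-Br1 to be clearly stretched from the reactant. It expected N7-C5 to stay clearly longer than in the product.

B: Now the calculation. How high does the barrier lie?

A: OrbMol v2 (a neural network potential) yielded geometries and energies. For the energies, the measure is gas-phase free energy (Grimme's treatment of low modes, 298 K, 1 atm), from the separate molecules, where nothing else is named. The reactants face a 39.8 kcal/mol barrier. The blind forecast of 29.0 kcal/mol for the barrier came out 10.8 kcal/mol too low. The barrier comes from a single initial conformer.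

B: Where does the charge stand at the transition state?

A: Charges and Wiberg bond orders are those of GFN2-xTB. The substrate has given up charge at the transition state, and the allyl bromide has taken up charge at the transition state.

B: And N7-C5?

A: The saddle point has N7-C5 of length 1.93 Å at the saddle point, and the product has N7-C5 of length 1.50 Å in the path's last minimum. The blind guess of 2.03 Å for N7-C5 in the transition state ended up 0.10 Å too long. That saddle point carries an N7-C5 bond order of 0.40.

B: And C5-Br1?

A: The saddle point carries a C5-Br1 bond order of 0.38. The reactant has C5-Br1 of length 1.97 Å at the path's reactant end, and the transition state has C5-Br1 of length 2.70 Å at the saddle. The guess of 2.48 Å for C5-Br1 ended up 0.22 Å too short. The potential was built to copy ωB97M-V with def2-TZVPD.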